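A: Three bonds have to change in `C[C:8](C)([S@@+:4](c1cccc([N+](=O)[O-])c1)[CH2-:6])[CH3:5]>>O=[N+]([O-])c1cccc([S:4][CH3:6])c1.C[C:8](C)=[CH2:5]`: H5-C6 forms, H5-C5 breaks and C8-S4 breaks.

B: Where do those atoms sit in the reactant?

A: S4 carries the formal positive charge and holds three carbons: C8, C6 and one carbon of the aromatic ring with its nitro group. C6 is a methylene carbon with the formal negative charge. C8 is the central carbon of a tert-butyl group, and C5 is one of its three methyl carbons, with H5 on it.

B: And on the right-hand side?

A: Two neutral molecules. S4 keeps the ring and C6, and C6 is now a methyl group that holds the former H5. C5-C8 rises to a double bond in the alkene.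

B: What kind of step is that?

A: The step drawn here, read from left to right, is an alpha',beta elimination of a free sulfonium ylide over five centres, the ylide carbon taking the beta hydrogen, giving an alkene and a sulfide.

B: Where does the geometry come from?

A: The saddle point and the minima on both sides were optimised at B3LYP-D3(BJ)/def2-SVP. Each other level is a single point on those geometries.

B: Then I have two questions. How high is the barrier at each level, and how far does each number lie from that of the geometry's own level?

A: We need the convention for the energies now: here the level is B3LYP-D3(BJ)/def2-SVP in the gas phase, energies are told in electronic energy and a barrier is measured from the reactant at its lowest located minimum, save where something else is named.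

B: Start with the geometry's own level.

A: The saddle point stands at a 9.4 kcal/mol barrier above the reactant at its lowest located minimum, in electronic energy at B3LYP-D3(BJ)/def2-SVP in the gas phase.

B: Now the single points, one functional after another and one basis set after another.

A: The series opens with a 16.8 kcal/mol barrier above the reactant at its lowest located minimum, in electronic energy at M06-2X/6-31G(d)//B3LYP-D3(BJ)/def2-SVP in the gas phase.

B: The next basis set?

A: This one gives the step a 17.0 kcal/mol barrier above the reactant at its lowest located minimum, in electronic energy at M06-2X/6-311+G(d,p)//B3LYP-D3(BJ)/def2-SVP in the gas phase.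

B: And the third?

A: Here the step has a 19.1 kcal/mol barrier above the reactant at its lowest located minimum, in electronic energy at M06-2X/def2-TZVP//B3LYP-D3(BJ)/def2-SVP in the gas phase.

B: Now the other functional.

A: That single point brings a 20.3 kcal/mol barrier above the reactant at its lowest located minimum, in electronic energy at ωB97M-V/def2-TZVP//B3LYP-D3(BJ)/def2-SVP in the gas phase.

B: What separates the two sides of the reaction, taking the levels in that same sequence?

A: The geometry's own level has a reaction energy that comes to -34.0 kcal/mol between the separate, relaxed molecules of the two sides, in electronic energy at B3LYP-D3(BJ)/def2-SVP in the gas phase. The series continues with a reaction energy that comes to -35.6 kcal/mol between the separate, relaxed molecules of the two sides, in electronic energy at M06-2X/6-31G(d)//B3LYP-D3(BJ)/def2-SVP in the gas phase. Next stands a reaction energy that comes to -34.6 kcal/mol between the separate, relaxed molecules of the two sides, in electronic energy at M06-2X/6-311+G(d,p)//B3LYP-D3(BJ)/def2-SVP in the gas phase. The third basis set gives a reaction energy that comes to -32.3 kcal/mol between the separate, relaxed molecules of the two sides, in electronic energy at M06-2X/def2-TZVP//B3LYP-D3(BJ)/def2-SVP in the gas phase. The other functional gives a reaction energy that comes to -31.0 kcal/mol between the separate, relaxed molecules of the two sides, in electronic energy at ωB97M-V/def2-TZVP//B3LYP-D3(BJ)/def2-SVP in the gas phase.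

B: Back to the saddle point. How far does each barrier lie from the one at the geometry's own level?

A: Take them in the same sequence: from B3LYP-D3(BJ)/def2-SVP to M06-2X/6-31G(d)//B3LYP-D3(BJ)/def2-SVP the barrier, counted from the reactant at its lowest located minimum, rises by 7.4 kcal/mol; both barriers are in electronic energy in the gas phase.

B: The next basis set?

A: For that pair, from B3LYP-D3(BJ)/def2-SVP to M06-2X/6-311+G(d,p)//B3LYP-D3(BJ)/def2-SVP the barrier, counted from the reactant at its lowest located minimum, rises by 7.6 kcal/mol; both barriers are in electronic energy in the gas phase.

B: The third?

A: Here from B3LYP-D3(BJ)/def2-SVP to M06-2X/def2-TZVP//B3LYP-D3(BJ)/def2-SVP the barrier, counted from the reactant at its lowest located minimum, rises by 9.7 kcal/mol; both barriers are in electronic energy in the gas phase.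

B: And the other functional?

A: For this last pair, from B3LYP-D3(BJ)/def2-SVP to ωB97M-V/def2-TZVP//B3LYP-D3(BJ)/def2-SVP the barrier, counted from the reactant at its lowest located minimum, rises by 10.9 kcal/mol; both barriers are in electronic energy in the gas phase.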